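Both partners carry one fluorine. In the diene `F[C:7]([CH:11]=[CH2:5])=[CH2:6]` it sits on the inner carbon C7, next to the methylene end C6, while the other methylene end, C5, is joined to the plain methine C11. In the quinone, a ring of six carbons with two carbonyl groups, there are two alkene bonds, each flanked by both carbonyls. Labelled one way, `O=C1C=CC(=O)[CH:1]=[C:3]1F`, the bond in question is C1-C3, and C3 bears the fluorine. Labelled the other way, `O=C1C=C(F)C(=O)[CH:10]=[CH:4]1`, it is C4-C10, and both carbons bear hydrogen only.

Which bonds does each path make? On path 5 and path 6, C5-C3 and C6-C1 form. On path 7 and path 8, C5-C1 and C6-C3 form. On path 1 and path 2, C5-C4 and C6-C10 form. On path 3 and path 4, C5-C10 and C6-C4 form. In every case the reacting atoms make a ring of six atoms at the transition state. Path 1, path 3, path 5 and path 7 are endo, and path 2, path 4, path 6 and path 8 are exo.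

What would one expect from the drawings alone? The forecaster reasoned that the fluorine on C3 would feed electron density into its alkene bond and blunt it as an acceptor. It reasoned further that C3 would have to become a quaternary carbon, so the paths onto the hydrogen-bearing alkene bond should come before the paths onto the fluorinated one. The forecaster thought that the fluorine on C7 would make C6 the more nucleophilic end of the diene. It expected C4 to be a slightly better partner for C6 than C10, and it expected C1 to be a better partner for C6 than C3. The forecaster argued that each endo approach would gain from lying over the carbonyl groups, by a margin that should be comparable to the regiochemical one.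

Before any energy is named, the convention: energies are given in electronic energy at ωB97M-V/def2-TZVP//B3LYP-D3(BJ)/def2-SVP in the gas phase, unless something else is named, and a barrier is counted from the separated molecules. On the ranking of the eight barriers, the blind forecast that the barriers would rise in the order path 3, path 1, path 4, path 2, path 5, path 7, path 6 and path 8 holds as far as the calculation tells them apart: in rising order of the barrier in electronic energy above the separated molecules at ωB97M-V/def2-TZVP//B3LYP-D3(BJ)/def2-SVP in the gas phase: path 3, 14.5 kcal/mol, and path 1, 14.7 kcal/mol, about the same; path 7, 16.5 kcal/mol, and path 4, 17.1 kcal/mol, and path 2, 17.3 kcal/mol, and path 5, 17.3 kcal/mol, about the same; path 8, 18.8 kcal/mol, and path 6, 19.5 kcal/mol, about the same.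

How wide is the spread? Across the eight paths the calculation finds a range of 5.0 kcal/mol between the lowest and the highest value of the barrier in electronic energy above the separated molecules at ωB97M-V/def2-TZVP//B3LYP-D3(BJ)/def2-SVP in the gas phase in the series.

How far have the new bonds come at the saddle points? Here charges are IAO charges and bond orders are Wiberg bond orders in the IAO basis, at B3LYP-D3(BJ)/def2-SVP. In position, the transition state is early in all eight paths. For the endo path onto the hydrogen-bearing bond, C5-C4 and C6-C10 are about equally far along at the transition state of path 1. For path 3, C5-C10 has made 31% of its change in bond order at the transition state of path 3, and C6-C4 has made 38% of its change in bond order.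

What do the products say? For the reaction energies the computed list runs in rising order of the reaction energy in electronic energy between the separate, relaxed molecules of the two sides at ωB97M-V/def2-TZVP//B3LYP-D3(BJ)/def2-SVP in the gas phase: path 5, -45.9 kcal/mol, and path 6, -45.9 kcal/mol, and path 7, -45.5 kcal/mol, and path 8, -45.5 kcal/mol, and path 3, -45.1 kcal/mol, and path 4, -45.1 kcal/mol, and path 1, -44.9 kcal/mol, and path 2, -44.9 kcal/mol, about the same.

What remains is the pair of path 3 and path 1. For these two, the barrier in electronic energy above the separated molecules at ωB97M-V/def2-TZVP//B3LYP-D3(BJ)/def2-SVP in the gas phase of path 1 and that of path 3 lie 0.2 kcal/mol apart, which counts as about the same. In the calculation, path 3 and path 1 lie too close to name a winner.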